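`C[C:2](c1c(F)c(F)c(F)c(F)c1F)=[O+:9][BH3-:5]`

On the reacting carbon C2 sit a methyl group and a pentafluorophenyl ring, and C2 is joined by a double bond to O9, which in turn carries the boron atom B5 with its three hydrogens, H5 among them: `C[C:2](c1c(F)c(F)c(F)c(F)c1F)=[O+:9][BH3-:5]>>C[C@H:2](c1c(F)c(F)c(F)c(F)c1F)[O:9][BH2:5]`. The step drawn here, read from left to right, is a hydride shift from boron to carbon in the Lewis adduct of a borane and a carbonyl compound. The reactant is one molecule, a ketone bound through its oxygen to borane, and it is drawn with a formal positive charge on O9 and a formal negative charge on B5. The ring has six carbons; five of them each bear a fluorine atom, and the sixth is the point of attachment to the carbonyl carbon. The product is also one molecule, and it is neutral, with no formal charge on any atom. In it, O9 stands between C2 and B5, and B5 carries two hydrogens. H5-C2 is the new bond on the product side, and B5-H5 is lost. C2-O9 drops to a single bond. The drawn boron atom has four bonds in the reactant and three in the product. C2 has three partners in the reactant and four in the product: the methyl group, the ring, the former H5 and O9. These four partners are all different, and C2 is drawn as a stereocentre with one defined configuration. The energies are electronic, in the gas phase; a reaction energy is the difference between the reactant and the product, each at its lowest located minimum; one set of geometries, optimised at B3LYP-D3(BJ)/def2-SVP, serves both levels. This step's reaction energy is -35.7 kcal/mol at B3LYP-D3(BJ)/def2-SVP and -35.5 kcal/mol at B3LYP-D3(BJ)/def2-TZVP: the reaction energy shifts by +0.2 kcal/mol. Within the class, over 253 counted steps, shifts run from +0.3 kcal/mol to +1.5 kcal/mol in eight cases of ten, with a median of +1.1 kcal/mol; this step is among those counted and lies under that span. For a further step in this class, its reaction energy at B3LYP-D3(BJ)/def2-SVP plus 1.1 kcal/mol stands for the one at B3LYP-D3(BJ)/def2-TZVP, usually to within 0.8 kcal/mol, as far as that span reaches from the median; that margin is on the change of level alone. Worked on this step, -35.7 kcal/mol plus 1.1 kcal/mol makes -34.6 kcal/mol, against -35.5 kcal/mol at B3LYP-D3(BJ)/def2-TZVP, 0.9 kcal/mol away, outside the margin.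

How often such an estimate holds was counted on some computed cases of the class; for further cases it may hold less often.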